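Drawn out, the reaction is `C[Si](C)(C)C/C=[C:8]1/[CH2:7][C:4](=O)[O:9]1>>C[Si](C)(C)CC=[C:8]=[O:9].O=[C:4]=[CH2:7]`. The starting material is a lactone with a ring of four atoms and a double bond leaving the ring. C7 is a methylene carbon with two hydrogens and no other group. C4 is the carbonyl carbon, and its carbonyl oxygen stands outside the ring. O9 is the ring oxygen, joined to C4 and to C8. C8 carries no hydrogen; its double bond runs out of the ring to a carbon with one hydrogen. That outer carbon bears a methylene group, and this methylene group bears the trimethylsilyl group, with two carbons between the silicon and C8. C7-C8 breaks and C4-O9 breaks, and the ring falls into two fragments. C7-C4 rises to a double bond, and C4 and C7 end up as the two carbons of unsubstituted ketene. O9-C8 rises to a double bond, and C8 ends up as the central carbon of a second ketene, with O9 as its oxygen and the silyl side chain on its other carbon.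

Of this reaction's class 54 reactions are computed by us and summarised on a card (the numbers of one class's reactions, counted together); each is, as drawn, a [2+2] cycloreversion of a 4-alkylidene beta-lactone to two ketenes; all of them start from a beta-lactone with no group at position 3 and an exocyclic double bond at position 4 whose outer carbon bears either one group or methyl and a second group, a 4-isopropylidene beta-lactone with one group at position 3, or a 4-methylene beta-lactone with methyl and a second group at position 3. The level is ωB97M-V/def2-TZVP//B3LYP-D3(BJ)/def2-SVP in the gas phase, the energies are electronic, and a barrier counts from the minimum at the reactant end of the path. 49.7 kcal/mol is the card's median barrier, and 45.1 kcal/mol to 54.1 kcal/mol holds eight of ten of its barriers. On its own members, one left out at a time, the card's estimate errs by 2.6 kcal/mol on the mean and stays within two kcal/mol for 52% of them. For this reaction the estimate, the median of the other members, is 49.6 kcal/mol. The barrier that the calculation finds for this reaction is 51.4 kcal/mol. Among the card's barriers this one lies inside the span that holds eight of ten. By 1.8 kcal/mol the estimate is too low: a miss smaller than the card's mean error, 2.6 kcal/mol. At the saddle point, C7-C8 measures 1.61 Å to 1.77 Å in eight of ten of the card's reactions, 1.65 Å by the card's estimate and 1.60 Å in the calculation; C4-O9 measures 2.32 Å to 2.46 Å in eight of ten of the card's reactions, 2.42 Å by the card's estimate and 2.41 Å in the calculation.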